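`C[n:8]1[n:5][c:9](-c2ccc(Cl)cc2)[o:7][c:4]1=O`

A methyl group on N8, a para-chlorophenyl group on C9 and a doubly bonded oxygen on C4: that is what you find on the ring at the left of this reaction, `C[n:8]1[n:5][c:9](-c2ccc(Cl)cc2)[o:7][c:4]1=O>>C[N-:8][N+:5]#[C:9]c1ccc(Cl)cc1.O=[C:4]=[O:7]`.

The step drawn here, read from left to right, is a loss of carbon dioxide from a 1,3,4-oxadiazol-2(3H)-one to a nitrile imine.

What is the starting molecule? It is a single five-membered ring, built from N8, N5, C9, O7 and C4. You can walk it in that order and arrive back at N8, which is bonded to C4. Of the two nitrogens, side by side in the ring, N5 carries no group at all. What stands on the right? You have two separate molecules. One is an open chain in which N8 bears a formal negative charge, N5 bears a formal positive charge, and C9-N5 is drawn as a triple bond. The other is carbon dioxide, with C4 at its centre between O7 and the carbonyl oxygen. Which bonds are gone? Two bonds break: C9-O7 and N8-C4. Which bonds are new? You will find no link between two atoms that were apart on the left. Look at O7 instead: it now has C4 as its one partner, and C4-O7 rises to a double bond.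

The energies are electronic, in the gas phase; both levels are run on one set of geometries, from B3LYP-D3(BJ)/def2-SVP; reaction energies are differences between the separate, relaxed molecules of the two sides.

For this step the calculation gives a reaction energy of 49.9 kcal/mol at B3LYP-D3(BJ)/def2-SVP and of 42.1 kcal/mol at B3LYP-D3(BJ)/def2-TZVP: the reaction energy shifts by -7.8 kcal/mol.

Over 111 counted steps of this class, the median shift is -7.5 kcal/mol and eight of ten fall between -7.9 kcal/mol and -6.9 kcal/mol; this step is among those counted and lies inside that span.

For a further step in this class, take 7.5 kcal/mol off its reaction energy at B3LYP-D3(BJ)/def2-SVP to estimate the one at B3LYP-D3(BJ)/def2-TZVP, usually to within 0.6 kcal/mol (how far the span above reaches from its median); the margin tells how well the one level can stand in for the other in this class, not how accurate either is.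

Worked on this step, 49.9 kcal/mol less 7.5 kcal/mol makes 42.4 kcal/mol, where B3LYP-D3(BJ)/def2-TZVP gives 42.1 kcal/mol, a gap of 0.3 kcal/mol, inside the margin.

How often such an estimate holds was counted on some computed cases of the class; for further cases it may hold less often.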